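`O=[N+]([O-])c1ccc(-c2cc[c:2](-[c:6]3[n:4][o:7][c:1](=O)[o:5]3)o2)cc1`

On the furan carbon C2 sits C6, a member of a five-membered ring that runs C6, N4, O7, C1, O5. C1 carries a carbonyl oxygen, and a nitrophenyl group sits at the far end of the furan: `O=[N+]([O-])c1ccc(-c2cc[c:2](-[c:6]3[n:4][o:7][c:1](=O)[o:5]3)o2)cc1>>O=[C:1]=[O:7].O=[N+]([O-])c1ccc(-c2cc[c:2]([N:4]=[C:6]=[O:5])o2)cc1`.

The step drawn here, read from left to right, is a loss of carbon dioxide from a dioxazolone to an isocyanate (the Lossen type).

Which bonds must change? C2-N4 forms, and C2-C6, N4-O7 and C1-O5 break. C1 leaves with O7 as carbon dioxide. C6 stays bonded to N4 and O5, and C6-O5 gains double-bond character.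

What should the structures promise? The forecaster pictured C2 moving to N4 as carbon dioxide departs, all in one stage. It reasoned that the furan carbon should migrate readily. The forecaster argued that the stable carbon dioxide and the weak nitrogen-oxygen bond should help as well. It concluded that the barrier should be lowered by the migrating carbon and by the single stage. The reaction energy should be negative, since two cumulated double bonds would replace weak ring single bonds and a molecule would be released.

How high is the climb? The level is ωB97M-V/def2-TZVP//B3LYP-D3(BJ)/def2-SVP in the gas phase, the energies are given in electronic energy and a barrier is counted from the reactant at its lowest located minimum, unless something else is named. The calculation gives a 43.6 kcal/mol barrier at ωB97M-V/def2-TZVP//B3LYP-D3(BJ)/def2-SVP in the gas phase, in electronic energy, above the reactant at its lowest located minimum.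

The blind forecast of 33.0 kcal/mol for the barrier in electronic energy above the reactant at its lowest located minimum at ωB97M-V/def2-TZVP//B3LYP-D3(BJ)/def2-SVP in the gas phase lies 10.6 kcal/mol under the calculated value.

From where else can the climb be counted? The path has a minimum of its own at its reactant end, and the same saddle point carries a 42.9 kcal/mol barrier at ωB97M-V/def2-TZVP//B3LYP-D3(BJ)/def2-SVP in the gas phase, in electronic energy, above the minimum at the reactant end of the path.

What do other levels make of the same structures? With the saddle point and the minima on both sides kept as optimised at B3LYP-D3(BJ)/def2-SVP, the barrier in electronic energy above the reactant at its lowest located minimum in the gas phase comes to 40.2 kcal/mol at B3LYP-D3(BJ)/def2-SVP, 36.3 kcal/mol at B3LYP-D3(BJ)/def2-TZVP, 45.8 kcal/mol at M06-2X/6-311+G(d,p), 44.6 kcal/mol at ωB97X-D/def2-TZVP and 43.6 kcal/mol at ωB97M-V/def2-TZVP.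

Each of these can also be read against the level of the geometry. With B3LYP-D3(BJ)/def2-SVP as the reference, B3LYP-D3(BJ)/def2-TZVP//B3LYP-D3(BJ)/def2-SVP gives a barrier, counted from the reactant at its lowest located minimum, that is 3.9 kcal/mol lower, in electronic energy in the gas phase. On the other side, with B3LYP-D3(BJ)/def2-SVP as the reference, M06-2X/6-311+G(d,p)//B3LYP-D3(BJ)/def2-SVP gives a barrier, counted from the reactant at its lowest located minimum, that is 5.6 kcal/mol higher, in electronic energy in the gas phase. Likewise, with B3LYP-D3(BJ)/def2-SVP as the reference, ωB97X-D/def2-TZVP//B3LYP-D3(BJ)/def2-SVP gives a barrier, counted from the reactant at its lowest located minimum, that is 4.4 kcal/mol higher, in electronic energy in the gas phase.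

The continuum models come last. Going from the gas phase to a conductor-like polarizable continuum model of acetonitrile at B3LYP-D3(BJ)/def2-SVP, in electronic energy, moves the barrier, counted from the reactant at its lowest located minimum, by 0.3 kcal/mol: the two values count as about the same; going from the gas phase to the SMD (solvation model based on density) continuum model of acetonitrile at B3LYP-D3(BJ)/def2-SVP, in electronic energy, moves the barrier, counted from the reactant at its lowest located minimum, by 0.7 kcal/mol: the two values count as about the same. Going from the gas phase to a conductor-like polarizable continuum model of toluene at B3LYP-D3(BJ)/def2-SVP, in electronic energy, moves the barrier, counted from the reactant at its lowest located minimum, by 0.1 kcal/mol: the two values count as about the same; going from the gas phase to the SMD (solvation model based on density) continuum model of toluene at B3LYP-D3(BJ)/def2-SVP, in electronic energy, moves the barrier, counted from the reactant at its lowest located minimum, by 0.4 kcal/mol: the two values count as about the same.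

Where does the step lead? The path ends with a -44.3 kcal/mol reaction energy at ωB97M-V/def2-TZVP//B3LYP-D3(BJ)/def2-SVP in the gas phase, in electronic energy, between the minima at the two ends of the path. The geometry's own level has a -49.3 kcal/mol reaction energy at B3LYP-D3(BJ)/def2-SVP in the gas phase, in electronic energy, between the minima at the two ends of the path. The separate molecules have a -40.8 kcal/mol reaction energy at ωB97M-V/def2-TZVP//B3LYP-D3(BJ)/def2-SVP in the gas phase, in electronic energy, between the separate, relaxed molecules of the two sides.

The blind forecast of -55.0 kcal/mol for the reaction energy in electronic energy between the separate, relaxed molecules of the two sides at ωB97M-V/def2-TZVP//B3LYP-D3(BJ)/def2-SVP in the gas phase lies 14.2 kcal/mol under the calculated value.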